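The forecaster knew no number of the calculation; it saw the structures and the bonds that change. The step as drawn is `C/[C:6](=[CH:5]/[C:1](C(F)(F)F)=[O:2])[O:7][C:3](=O)c1ccc(Cl)cc1>>C[C:6](/[CH:5]=[C:1](/C(F)(F)F)[O:2][C:3](=O)c1ccc(Cl)cc1)=[O:7]`. As drawn, from left to right, this step is a 1,5-shift of an acyl group between the two oxygens of an enol ester of a 1,3-dicarbonyl compound.

What is bonded to what? On the left, C3, the carbonyl carbon of the acyl group that carries the chlorophenyl ring, is bonded to O7. O7 is bonded to C6, which also bears a methyl group, and C6 is double-bonded to C5. C5 is joined to C1, which bears the trifluoromethyl group and the ketone oxygen O2. The three carbons C6, C5 and C1 link the two oxygens. On the right, C3 is bonded to O2, C1 bears the acyloxy group, and C6 is a ketone carbon. O2-C3 forms and O7-C3 breaks. In the same step C6-O7 rises to a double bond, O2-C1 drops to a single bond, C1-C5 rises to a double bond and C5-C6 drops to a single bond.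

Where should the saddle point lie? The forecaster reasoned that the trifluoromethyl group on C1 would destabilise the ketone at C1. It reasoned that the same group would favour the enol-type arrangement with the acyloxy group on C1. It judged that the methyl group on C6 would be content as a ketone substituent. The product side should then be the more stable side, and the transition state should come early. The forecaster expected O7-C3 to stay shorter than O2-C3 at that point.

How high should the climb be? The forecaster pictured one cyclic shift through O7, C6, C5, C1, O2 and C3. It reasoned that the chlorophenyl ring on C3 would give some stabilisation to the negative charge on the migrating carbonyl oxygen. It argued that the trifluoromethyl group would also lower the energy needed for O2 to lose its carbonyl character. From shifts of this type it judged what the barrier should be.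

Now the calculation. What follows is electronic energy at ωB97M-V/def2-TZVP on geometries from B3LYP-D3(BJ)/def2-SVP in the gas phase wherever nothing else is named, with each barrier counted from the minimum at the reactant end of the path.

How do the two ends of the step compare? Left and right of the arrow stand at a reaction energy of 0.0 kcal/mol in electronic energy between the minima at the two ends of the path at ωB97M-V/def2-TZVP//B3LYP-D3(BJ)/def2-SVP in the gas phase.

How high is the climb between them? For this shift the calculation gives a barrier of 18.0 kcal/mol in electronic energy above the minimum at the reactant end of the path at ωB97M-V/def2-TZVP//B3LYP-D3(BJ)/def2-SVP in the gas phase. The blind forecast of 27.0 kcal/mol for the barrier in electronic energy above the minimum at the reactant end of the path at ωB97M-V/def2-TZVP//B3LYP-D3(BJ)/def2-SVP in the gas phase came out 9.0 kcal/mol too high.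

What of the bond to O7? The optimised structures have O7-C3 measuring 1.39 Å at the reactant end of the path and O7-C3 measuring 1.79 Å at the transition state. The forecast of 1.84 Å for O7-C3 came out 0.05 Å too long, which counts as a hit.

And the bond to O2? The computed path has O2-C3 measuring 1.40 Å at the product end of the path and O2-C3 measuring 1.79 Å at the transition state. The forecast of 1.98 Å for O2-C3 came out 0.19 Å too long.

What remains is the look of the saddle point. By bond order is meant the Wiberg bond order in the IAO basis, by charge the IAO charge, at B3LYP-D3(BJ)/def2-SVP. The two bonds at C3 appear as O2-C3 with a bond order of 0.43 at the transition state and O7-C3 with a bond order of 0.43. Along the carbon link the optimised structure has C1-C5 with a bond order of 1.41 and C5-C6 with a bond order of 1.29. The two carbon-oxygen bonds of that link appear as C6-O7 with a bond order of 1.45 and O2-C1 with a bond order of 1.41. O2-C3 has covered 45% of the way to its product bond order, and O7-C3 has covered 56% of the way to its product bond order. On average the two forming and breaking bonds stand at 51% of their change in bond order. The blind forecast that the transition state would be early does not hold: the saddle point is central.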